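`C[N:2]([CH:4]=[O:1])[SiH:3](C)C>>C/[N:2]=[CH:4]/[O:1][SiH:3](C)C`

`C[N:2]([C:4](CC#N)=[O:1])[SiH:3](C)C>>C/[N:2]=[C:4](\CC#N)[O:1][SiH:3](C)C`

Read from left to right, both reactions drawn here are of one class: each is a 1,3-shift of a silyl group from nitrogen to oxygen.

One group is changed between the two structures: the hydrogen member has a hydrogen on C4, and the cyanomethyl member has a cyanomethyl group on that same carbon. The rest of the two drawings is alike. Each reactant is an amide. C4 is the carbonyl carbon, double-bonded to O1 and single-bonded to N2. N2 carries a methyl group and a dimethylsilyl group, whose silicon, Si3, bears two methyl groups and one hydrogen. In the cyanomethyl member, a methylene carbon is bonded to C4 and carries the cyano group at its other end. In both reactions, Si3-O1 forms and Si3-N2 breaks. N2-C4 rises to a double bond, and C4-O1 drops to a single bond. The changed group stands directly on C4, the carbon bonded to both N2 and O1, the two atoms that exchange the silyl group. It is on neither end of the bond that forms or the bond that breaks. Each product is a silyl imidate: N2 has its methyl group and a double bond to C4, and O1 carries the dimethylsilyl group.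

No structure is optimised anew in the solvent model: the geometries are the gas-phase ones; the zero of both barriers is the reactant at its lowest located minimum; all barriers here are electronic energies from one level, B3LYP-D3(BJ)/def2-SVP; no lower barrier is named where the two lie within 1.0 kcal/mol.

In the gas phase the calculation gives 20.0 kcal/mol for the hydrogen member and 19.1 kcal/mol for the cyanomethyl member, a gap of 0.9 kcal/mol: too close to call.

The hydrogen member's barrier stands at 19.8 kcal/mol and the cyanomethyl member's at 18.7 kcal/mol in a conductor-like polarizable continuum model of acetonitrile, a gap of 1.1 kcal/mol with the cyanomethyl member as the lower.

From the gas phase to the conductor-like model of acetonitrile the hydrogen member's barrier moves by -0.2 kcal/mol and the cyanomethyl member's by -0.4 kcal/mol; the cyanomethyl member's barrier less the hydrogen member's makes a gap of -0.9 kcal/mol before the change and of -1.1 kcal/mol after, a move of 0.2 kcal/mol.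

Among 244 counted pairs that 171 reactions of the class form, the median size of a barrier's move is 0.8 kcal/mol, that of a gap's move 0.2 kcal/mol; 0.5 kcal/mol or less is the move of eight gaps in ten; the order that is called in the gas phase, in 162 pairs, stands in the conductor-like model of acetonitrile in 152, is turned round in none and is too close to call in 10; the count takes in this pair too.

With a further pair of the class in view, the gap in the gas phase carries over to the conductor-like model of acetonitrile as it is, within 0.5 kcal/mol in eight cases of ten; against a gap's 0.2 kcal/mol, a barrier's own median move is 0.8 kcal/mol: twice as much or more; the 0.5 kcal/mol comes from the spread of the gaps' moves and says nothing of the error of the continuum model.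

For this pair the gap's move is 0.2 kcal/mol: within the 0.5 kcal/mol that covers eight cases of ten; and an order that cannot be called in the gas phase is called in the conductor-like model of acetonitrile: the lower barrier is the cyanomethyl member's.

How often such an estimate holds was counted on some computed cases of the class; for further cases it may hold less often.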